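`FC(F)(F)c1cccc(C[S@H+:4][SiH2-:7])c1`

Two atoms do the work here, a sulfur, S4, and a silicon, Si7, and they are direct neighbours in the drawing. On its carbon side, S4 is attached to a benzylic methylene, and the benzene ring beyond that methylene carries a trifluoromethyl group in the meta position. The step as drawn is `FC(F)(F)c1cccc(C[S@H+:4][SiH2-:7])c1>>FC(F)(F)c1cccc(C[S:4][SiH3:7])c1`. As drawn, from left to right, this step is a shift of a hydrogen from sulfur to silicon in the Lewis adduct of a silylene with a single thiol molecule, the second half of the insertion into the S-H bond, computed in the gas phase.

The reactant, `FC(F)(F)c1cccc(C[SH+:4][SiH2-:7])c1`, is one molecule that carries two formal charges: a plus on S4 and a minus on Si7. The whole molecule is neutral as drawn. In this structure the hydrogen H4 sits on S4, and Si7 carries two hydrogens of its own. The product, `FC(F)(F)c1cccc(C[S:4][SiH3:7])c1`, is again one molecule, and it is drawn with formal charges on neither S4 nor Si7. Here S4 carries a hydrogen no longer, whereas Si7 carries three hydrogens, and H4 is one of them. One bond forms and one breaks. The new bond on the product side is Si7-H4. The bond that is gone is S4-H4. The two atoms that exchange H4 are the same neighbouring pair named at the start, and the hydrogen is the only atom that changes its partner.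

A reaction energy here is the product side's energy less the reactant side's, taken between the reactant and the product, each at its lowest located minimum; in this class one molecule becomes another; everything here is at B3LYP-D3(BJ)/def2-SVP in the gas phase, the geometries and harmonic frequencies too. For this step the calculation gives a reaction energy of -44.6 kcal/mol in electronic energy and of -43.7 kcal/mol with zero-point energy: its correction is +0.9 kcal/mol. Zero-point energy is what vibrations hold even at absolute zero, and the correction is its change from the reactant side to the product side; as many molecules leave as entered, and what changes is how stiff the vibrations are. Whatever the class, over 17,607 computed steps in which one molecule becomes another, the largest with 26 non-hydrogen atoms, 0.0 kcal/mol is the median correction, and from -0.9 kcal/mol to +1.9 kcal/mol lie four in five; a step of an unknown class can go by the rule by the count of molecules: its electronic reaction energy alone, with a margin of 1.9 kcal/mol. Taken by itself, this class has 141 counted steps with a median correction of +0.8 kcal/mol, and +0.7 kcal/mol to +1.0 kcal/mol holds four in five; the step told here stands inside that range. The class's rule gives a further step's reaction energy with zero-point energy as its electronic reaction energy plus 0.8 kcal/mol, and its margin is 0.2 kcal/mol, that range's farthest reach from its median, which covers at least four in five of the counted steps; both margins are on the correction between the two kinds of energy, neither on the level's own error. This step by the count of molecules: -44.6 kcal/mol unchanged, against -43.7 kcal/mol from the calculation, a gap of 0.9 kcal/mol, inside the count's margin of 1.9 kcal/mol. By the class's rule the estimate is -44.6 kcal/mol plus 0.8 kcal/mol, or -43.8 kcal/mol: a gap of 0.1 kcal/mol to the computed -43.7 kcal/mol, inside that rule's margin of 0.2 kcal/mol; of the two the class's rule lands nearer.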